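The ring of atoms in which the bonds change has six members at the saddle point of this step: `Cl[c:1]1o[cH:4][cH:6][cH:9]1.COC(OC)[CH:5]=[O:8]>>COC(OC)[C@H:5]1[C@@H:4]2O[C@@:1](Cl)([CH:9]=[CH:6]2)[O:8]1`. Four of these atoms are C1, C9, C6 and C4 of `Cl[c:1]1[cH:9][cH:6][cH:4]o1`, and the other two are C5 and O8, the carbonyl carbon and oxygen of `COC([CH:5]=[O:8])OC`. In the five-membered ring of `Cl[c:1]1[cH:9][cH:6][cH:4]o1`, C1 and C4 are the carbons bonded to the ring oxygen, and C1 also carries the chlorine. C5 carries the dimethoxymethyl group, which is the reference group for the endo shape of the saddle point. The step drawn here, read from left to right, is a hetero-Diels-Alder reaction of a diene with a heterodienophile.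

Two bonds form, C4-C5 and C1-O8. C4-C6 and C9-C1 drop to single bonds, C6-C9 rises to a double bond, and C5-O8 drops to a single bond. In the product `COC(OC)[C@@H:5]1[O:8][C@:1]2(Cl)[CH:9]=[CH:6][C@H:4]1O2`, the former ring oxygen bridges C1 and C4, and chlorine remains on C1.

The saddle point and the minima on both sides were optimised at B3LYP-D3(BJ)/def2-SVP in the gas phase. Each further level is a single point on those structures. How high is the barrier to this reorganisation at each of the three levels? What reaction energy does each one give? And how far does each barrier lie from the one at the level of the optimisation?

Unless something else is named, an energy here is an electronic energy at B3LYP-D3(BJ)/def2-SVP in the gas phase and a barrier is counted from the separated molecules. The optimised structures give a barrier that comes to 18.0 kcal/mol in electronic energy above the separated molecules at B3LYP-D3(BJ)/def2-SVP in the gas phase. The next single point yields a barrier that comes to 19.8 kcal/mol in electronic energy above the separated molecules at ωB97X-D/def2-SVP//B3LYP-D3(BJ)/def2-SVP in the gas phase. The remaining single point yields a barrier that comes to 22.6 kcal/mol in electronic energy above the separated molecules at ωB97X-D/def2-TZVP//B3LYP-D3(BJ)/def2-SVP in the gas phase.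

Now the two ends of the step, the separate reactants and the bridged product. The optimised minima give a reaction energy of -0.3 kcal/mol in electronic energy between the separate, relaxed molecules of the two sides at B3LYP-D3(BJ)/def2-SVP in the gas phase. The next single points yield a reaction energy of -4.2 kcal/mol in electronic energy between the separate, relaxed molecules of the two sides at ωB97X-D/def2-SVP//B3LYP-D3(BJ)/def2-SVP in the gas phase. The remaining ones yield a reaction energy of 0.2 kcal/mol in electronic energy between the separate, relaxed molecules of the two sides at ωB97X-D/def2-TZVP//B3LYP-D3(BJ)/def2-SVP in the gas phase.

What remains is the size of each shift in the barrier, taken in the same order of levels. From B3LYP-D3(BJ)/def2-SVP to ωB97X-D/def2-SVP//B3LYP-D3(BJ)/def2-SVP the barrier, counted from the separated molecules, rises by 1.8 kcal/mol; both barriers are in electronic energy in the gas phase. From B3LYP-D3(BJ)/def2-SVP to ωB97X-D/def2-TZVP//B3LYP-D3(BJ)/def2-SVP the barrier, counted from the separated molecules, rises by 4.6 kcal/mol; both barriers are in electronic energy in the gas phase. Outside that comparison, ωB97M-V/def2-TZVP, which benchmarks usually find more accurate, gives this step a reaction energy of -4.7 kcal/mol on the same geometries. In electronic energy the step is therefore downhill, not uphill.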